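`CC(=O)[N-:6]/[N+:9](C)=[N:1]/C.C[C:4]([N+](=O)[O-])=[CH2:7]`

Compare the two dipoles on the board and you find one change, on N6: the group there is acetyl in `CC(=O)[N-:6]/[N+:9](C)=[N:1]/C` and trifluoroacetyl in `C/[N:1]=[N+:9](\C)[N-:6]C(=O)C(F)(F)F`. Each meets the same alkene, `C[C:4]([N+](=O)[O-])=[CH2:7]`, and the acetyl case is drawn in full as `CC(=O)[N-:6]/[N+:9](C)=[N:1]/C.C[C:4]([N+](=O)[O-])=[CH2:7]>>CC(=O)[N:6]1[N:9](C)[N:1](C)[C@@:4](C)([N+](=O)[O-])[CH2:7]1`. Read the drawing atom by atom. N1 carries a methyl group, N9 in the middle carries another, and C4 carries a methyl and a nitro group, while C7 is the methylene end. Two bonds form: N1-C4 and N6-C7. N1-N9 drops to a single bond, and C4-C7 drops to a single bond.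

Where does the varied group sit, then? Right on N6, an atom that gains a bond. That leaves three open questions. What does the swap do to the barrier? What happens at N6-C7, the new bond on that atom? And what happens at N1-C4, at the other end of the dipole?

Start with the energy, and with one convention: what follows is electronic energy at ωB97M-V/def2-TZVP on geometries from B3LYP-D3(BJ)/def2-SVP in the gas phase wherever nothing else is named, with each barrier counted from the separated molecules. Each member's transition state is the exo one; the endo paths are not compared here. In the calculation, from the trifluoroacetyl member to the acetyl member the barrier in electronic energy above the separated molecules at ωB97M-V/def2-TZVP//B3LYP-D3(BJ)/def2-SVP in the gas phase goes down by 2.4 kcal/mol, from 9.8 kcal/mol to 7.4 kcal/mol.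

Now go to each transition state. The group stands on N6. The bond to ask about next is N6-C7. One word on the measure of progress: bond orders are Wiberg bond orders in the IAO basis, at B3LYP-D3(BJ)/def2-SVP. Put the two members side by side at this bond, and the two members are about the same in the N6-C7 distance and the share of its change in bond order that N6-C7 has made, all at the transition state.

What, then, of N1-C4? Take its length: N1-C4 at the transition state of the acetyl member, 2.39 Å, is longer than that bond at the transition state of the trifluoroacetyl member, 2.31 Å. How far has it come? N1-C4 has made 22% of its change in bond order at the transition state of the acetyl member, and N1-C4 has made 27% of its change in bond order at the transition state of the trifluoroacetyl member.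

Now stay inside one structure at a time and compare its two new bonds. N6-C7 at the transition state of the acetyl member, 1.94 Å, is shorter than N1-C4, 2.39 Å, and at the transition state of the acetyl member, N1-C4 is less advanced than N6-C7. Turn to the other member: N1-C4 at the transition state of the trifluoroacetyl member, 2.31 Å, is longer than N6-C7, 1.94 Å. Where on the path do these structures stand? The transition state is early in both members.

Where does the step end? The reaction energy in electronic energy between the separate, relaxed molecules of the two sides at ωB97M-V/def2-TZVP//B3LYP-D3(BJ)/def2-SVP in the gas phase for the acetyl member, -49.9 kcal/mol, is lower than that for the trifluoroacetyl member, -43.3 kcal/mol. Here is a second pair of barriers for you: the barrier in electronic energy above the separated molecules at B3LYP-D3(BJ)/def2-SVP in the gas phase for the acetyl member, -0.5 kcal/mol, is lower than that for the trifluoroacetyl member, 0.6 kcal/mol.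

Does the N1-C4 distance go along with the barrier here?

In this pair the lower barrier in electronic energy above the separated molecules at ωB97M-V/def2-TZVP//B3LYP-D3(BJ)/def2-SVP in the gas phase goes with the longer N1-C4 distance at the transition state.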